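Question: how high is the barrier for the ring closure between `CC(=O)C#[N+][O-]` and `C/C=C/C=O`, how long are the two new bonds at the saddle point, and where on the path does the saddle point lie?

The forecaster could see the drawn structures, the list of bonds that change, and the level and medium for which the answer was wanted; it could see no number from the calculation. The drawings say this much. In the labelled reaction `CC(=O)[C:9]#[N+:6][O-:8].C/[CH:4]=[CH:1]/C=O>>CC(=O)[C:9]1=[N:6][O:8][C@H:4](C)[C@H:1]1C=O` the atoms C9, N6 and O8 stand in a row in one molecule, with an acetyl group on C9. C1 and C4 are the two ends of the double bond in the other molecule, C1 bearing the aldehyde group and C4 a methyl group. C9-C1 forms and O8-C4 forms, so a ring closes. For naming, partner A is `CC(=O)[C:9]#[N+:6][O-:8]`, which bears N6, O8 and C9, and partner B is `C/[CH:4]=[CH:1]/C=O`, which bears C1 and C4.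

The forecaster reasoned that both molecules carry a carbonyl group that makes them electron-poor, and that two such molecules would pair their frontier orbitals badly. It expected the barrier to be pushed up on that account, and it thought that the methyl group on C4 would slow the approach somewhat. The forecaster judged that the large release of energy in the ring closure should nevertheless keep the barrier from growing further. For the geometry, the forecaster pictured an uneven saddle point. It expected the carbon-carbon contact to carry the stronger orbital interaction and so to be further along, and it expected the carbon-oxygen contact to be the longer one. The forecaster argued that both contacts would still be long against their final lengths, and that a reaction releasing so much energy should have a saddle point resembling the starting molecules.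

Now the calculation, beginning with geometry. The reacting atoms form a ring of five atoms at the saddle point, and the path has a single stage. The optimised saddle point has C9-C1 at 2.22 Å at the transition state; the forecast of 2.20 Å for C9-C1 was 0.02 Å too short, which counts as a hit. The other contact appears as O8-C4 at 2.22 Å. On this distance, the forecast of 2.40 Å for O8-C4 was 0.18 Å too long. At the far end the ring shows C9-C1 at 1.53 Å at the product end of the path and O8-C4 at 1.47 Å.

How far have the bonds come? A convention is needed: bond orders are Wiberg bond orders in the IAO basis and charges are IAO charges, at B3LYP-D3(BJ)/def2-SVP. By that count C9-C1 has made 30% of its change in bond order at the transition state, and O8-C4 has made 28% of its change in bond order. As to the place of the saddle point on the path, the blind forecast that the transition state would be early holds: the transition state is early.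

The energies come next, under this convention: the level is ωB97M-V/def2-TZVP//B3LYP-D3(BJ)/def2-SVP in the gas phase and the energies are given in electronic energy, unless something else is named; a barrier is counted from the separated molecules. The ring closure has a reaction energy in electronic energy between the separate, relaxed molecules of the two sides at ωB97M-V/def2-TZVP//B3LYP-D3(BJ)/def2-SVP in the gas phase that comes to -51.0 kcal/mol. Reaching the saddle-point shape costs 19.7 kcal/mol of electronic energy to distort partner A into its transition-state shape at B3LYP-D3(BJ)/def2-SVP in the gas phase. The other molecule needs 5.4 kcal/mol of electronic energy to distort partner B into its transition-state shape at B3LYP-D3(BJ)/def2-SVP in the gas phase. Against these stands an electronic interaction energy of -19.6 kcal/mol between the two distorted partners at the transition state at B3LYP-D3(BJ)/def2-SVP in the gas phase. For the climb itself the calculation finds a barrier of 10.3 kcal/mol in electronic energy above the separated molecules at ωB97M-V/def2-TZVP//B3LYP-D3(BJ)/def2-SVP in the gas phase. The blind forecast of 14.5 kcal/mol for the barrier in electronic energy above the separated molecules at ωB97M-V/def2-TZVP//B3LYP-D3(BJ)/def2-SVP in the gas phase was 4.2 kcal/mol too high.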